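In `N#C[C:2]([CH:5]=[CH2:6])=[CH2:9].C[C:4](c1ccccc1)=[S:8]>>C[C@@:4]1(c2ccccc2)[CH2:6][CH:5]=[C:2](C#N)[CH2:9][S:8]1`, two bonds have to be made, C6-C4 and C9-S8, while C6-C5, C2-C9 and C4-S8 each drop to a single bond and C5-C2 rises to a double bond. As drawn, from left to right, this step is a hetero-Diels-Alder reaction of a diene with a thiocarbonyl compound. The diene is an open chain of four carbons, running C9, C2, C5, C6, with C9 and C6 as its two methylene ends, each bearing two hydrogens. Its inner carbon C2 carries the cyano group, and its other inner carbon, C5, carries one hydrogen. The thiocarbonyl compound has a carbon C4 that bears a methyl group and a phenyl group, and its sulfur S8 is bonded to C4 alone. The product is one molecule, a six-membered ring that runs C4, C6, C5, C2, C9, S8 and back to C4. Its ring holds one carbon-carbon double bond, between C5 and C2, and one sulfur atom, S8, which is bonded to the two carbons C4 and C9. In the product, C4 bears four different groups: the methyl group, the phenyl group, the ring sulfur and the ring methylene C6. This makes C4 a stereocentre, and the product is drawn with one defined configuration there, whereas neither reactant as drawn has a stereocentre. Reaction energies are differences between the separate, relaxed molecules of the two sides; the energies are electronic, in the gas phase; the geometries come from B3LYP-D3(BJ)/def2-SVP and stay the same at both levels. From M06-2X/def2-TZVP to ωB97M-V/def2-TZVP this step's reaction energy goes from -37.7 kcal/mol to -40.1 kcal/mol; that is a shift of -2.4 kcal/mol. In this class, with 160 steps counted, the median shift is -2.8 kcal/mol and eight of ten fall between -4.3 kcal/mol and -1.4 kcal/mol; this step is among those counted and lies inside that span. For a further step of this class, the estimate of the reaction energy at ωB97M-V/def2-TZVP is the value at M06-2X/def2-TZVP less 2.8 kcal/mol, allowing 1.5 kcal/mol (how far that span reaches from its median); the margin is on the shift between the two levels alone, not on how accurate either level is; the margin, 1.5 kcal/mol, is more than half of the median's 2.8 kcal/mol: the rule tells which way the reaction energy shifts rather than by how much. For this step the rule yields -37.7 kcal/mol less 2.8 kcal/mol, that is -40.5 kcal/mol, where ωB97M-V/def2-TZVP gives -40.1 kcal/mol; the two values lie 0.4 kcal/mol apart, inside the margin; if the 2.8 kcal/mol is left out, the gap comes to 2.4 kcal/mol.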